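What can be read off the drawing before any energy is known? The dipole `C[C:4]#[N+:7][O-:6]` carries a methyl group on C4, a formal positive charge on N7 and a formal negative charge on O6. The alkene `[CH2:2]=[C:8](C)C` has two methyl groups on C8 and a bare methylene end at C2. In the product `C[C:4]1=[N:7][O:6][CH2:2][C:8]1(C)C` a ring of five atoms has closed. C4-C8 forms, and O6-C2 forms. C4-N7 drops to a double bond, and C8-C2 drops to a single bond.

How high would one put the climb from the structures alone? The forecaster reasoned that additions of this dipole to plain alkenes should be easy. It thought that the two methyl groups on C8 would bring the alkene's filled orbital closer to the dipole's empty one. The forecaster argued against this that the same methyl groups would get in the way of the new carbon-carbon bond, and that the dipole should have nothing to activate it. For the reaction energy, the forecaster reasoned that two pi bonds would be traded for two sigma bonds, that the new ring should cost next to nothing, and that the dipole would shed its separated charges; it expected a strong release of energy.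

Which number is meant by the barrier has to be fixed before one is quoted: what follows is electronic energy at ωB97M-V/def2-TZVP on geometries from B3LYP-D3(BJ)/def2-SVP in the gas phase wherever nothing else is named, with each barrier counted from the separated molecules. On that footing the saddle point stands at a barrier of 18.7 kcal/mol in electronic energy above the separated molecules at ωB97M-V/def2-TZVP//B3LYP-D3(BJ)/def2-SVP in the gas phase. The blind forecast of 12.0 kcal/mol for the barrier in electronic energy above the separated molecules at ωB97M-V/def2-TZVP//B3LYP-D3(BJ)/def2-SVP in the gas phase came out 6.7 kcal/mol too low. On the energy of the whole step, the blind forecast of -45.0 kcal/mol for the reaction energy in electronic energy between the separate, relaxed molecules of the two sides at ωB97M-V/def2-TZVP//B3LYP-D3(BJ)/def2-SVP in the gas phase came out 1.4 kcal/mol too high, which counts as a hit.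

What does the kind of energy do to this figure? For the vibrations at rest, going from electronic energy to electronic energy with zero-point energy at B3LYP-D3(BJ)/def2-SVP in the gas phase raises the barrier, counted from the separated molecules, by 1.1 kcal/mol. One kind further, going from electronic energy to enthalpy at B3LYP-D3(BJ)/def2-SVP in the gas phase moves the barrier, counted from the separated molecules, by 0.3 kcal/mol, which counts as about the same. The free energy of activation is the free energy of the transition state minus that of the chosen starting point, and it is the quantity that enters the rate constant. For this pair the calculation yields a barrier of 30.9 kcal/mol in free energy (harmonic, 1 atm) above the separated molecules at ωB97M-V/def2-TZVP//B3LYP-D3(BJ)/def2-SVP in the gas phase. How are the softest vibrations handled? With the other treatment one obtains a barrier of 31.2 kcal/mol in free energy (low modes after Grimme, 1 atm) above the separated molecules at ωB97M-V/def2-TZVP//B3LYP-D3(BJ)/def2-SVP in the gas phase. Which standard state is meant? A change of it leads to a barrier of 29.0 kcal/mol in free energy (harmonic, 1 M) above the separated molecules at ωB97M-V/def2-TZVP//B3LYP-D3(BJ)/def2-SVP in the gas phase.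

From where is the count taken? The two molecules form a complex on the way to the saddle point, and from there the same saddle point has a barrier of 22.5 kcal/mol in electronic energy above the complex of the two partners at ωB97M-V/def2-TZVP//B3LYP-D3(BJ)/def2-SVP in the gas phase. The free energy from this second zero comes out as a barrier of 26.0 kcal/mol in free energy (harmonic, 1 atm) above the complex of the two partners at ωB97M-V/def2-TZVP//B3LYP-D3(BJ)/def2-SVP in the gas phase.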